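`N#C[C:1]1=[CH:4]CC[CH:8]=[CH:3]1.[CH2:7]=[O:2]>>N#C[C:1]1=[CH:3][C@@H:8]2CC[C@H:4]1[O:2][CH2:7]2`

`C[C:1]1=[CH:4]CC[CH:8]=[CH:3]1.[CH2:7]=[O:2]>>C[C:1]1=[CH:3][C@@H:8]2CC[C@H:4]1[O:2][CH2:7]2`

Each of the two reactions drawn here, read from left to right, is a hetero-Diels-Alder reaction of a diene with a heterodienophile.

What stays the same in both: the partner is formaldehyde, with its carbon C7 double-bonded to O2, and the diene is a six-membered ring holding two adjacent methylene groups and two conjugated double bonds. Those double bonds are C1-C4 and C8-C3, linked through C3-C1. The diene ends are C4 and C8, the two ring atoms that carry the methylene groups.

Two bonds form in both reactions: C8-C7 and C4-O2. Nothing is cut outright. In the same step, C1-C4 drops to a single bond, C8-C3 drops to a single bond, C7-O2 drops to a single bond, and C3-C1 rises to a double bond.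

The one change is the group on C1: a cyano group in the cyano member, a methyl group in the methyl member. C1 takes neither new bond. It stands directly next to C4, which takes the new bond to O2, and C3 lies between C1 and C8.

Each product is a bicycle with three bridges of two atoms each. C4 and C8 are the bridgeheads. They are joined through O2 and C7, through the two methylene carbons, and through C1 and C3, where the ring double bond now sits and C1 still carries its group.

For either member a barrier is the height above the separated molecules; all barriers here are electronic energies in the gas phase; no structure is optimised anew for either level: the geometries are those of B3LYP-D3(BJ)/def2-SVP; at 1.0 kcal/mol or less a gap counts as too close to call.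

The barriers at M06-2X/def2-TZVP are 20.0 kcal/mol for the cyano member and 21.6 kcal/mol for the methyl member, a gap of 1.6 kcal/mol with the cyano member as the lower.

At ωB97M-V/def2-TZVP one finds a barrier of 20.2 kcal/mol for the cyano member and of 21.6 kcal/mol for the methyl member; the gap is 1.4 kcal/mol, and the lower barrier is the cyano member's.

From M06-2X/def2-TZVP to ωB97M-V/def2-TZVP the cyano member's barrier moves by +0.2 kcal/mol and the methyl member's by 0.0 kcal/mol; the gap, the methyl member's barrier less the cyano member's, goes from +1.6 kcal/mol to +1.4 kcal/mol: a move of 0.2 kcal/mol.

For the 527 pairs counted in this class, which 530 reactions make up, the same change of level moves a barrier by 0.5 kcal/mol in the median and a pair's gap by 0.2 kcal/mol, sizes without sign; eight of ten gaps move by 0.4 kcal/mol or less; the order that is called at M06-2X/def2-TZVP, in 379 pairs, stands at ωB97M-V/def2-TZVP in 361, is turned round in none and is too close to call in 18; this pair is among those counted.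

Where a further pair of the class comes in, carry the gap over from M06-2X/def2-TZVP to ωB97M-V/def2-TZVP unchanged and allow 0.4 kcal/mol, which covers eight cases of ten; a barrier by itself moves by 0.5 kcal/mol in the median, at least twice as far as a gap (0.2 kcal/mol); these numbers leave aside how near either level comes to the truth.

Worked on this pair: a move of 0.2 kcal/mol, within the 0.4 kcal/mol that eight of ten keep; the cyano member has the lower barrier at M06-2X/def2-TZVP and at ωB97M-V/def2-TZVP alike: the order holds.

How often such an estimate holds was counted on some computed cases of the class; for further cases it may hold less often.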